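Question: for `FC(F)(F)c1cccc(/[CH:1]=[CH:4]/[CH2:7][O:9][C:5]#[N:3])c1>>FC(F)(F)c1cccc([C@@H:1]([N:3]=[C:5]=[O:9])[CH:4]=[CH2:7])c1`, what does the choice among three levels of theory do to the barrier and to the reaction energy of this step?

N3-C1 has to form and O9-C7 has to break. In the reactant, O9 links the methylene carbon C7 to C5, and C5 carries N3 through a triple bond. C1 bears the benzene ring with its trifluoromethyl group and is joined to C4 by a double bond. As drawn, C7-C4 rises to a double bond and C4-C1 drops to a single bond. C5-O9 rises to a double bond, and N3-C5 goes from triple to double. As drawn, from left to right, this step is a [3,3]-sigmatropic rearrangement of an allylic cyanate or thiocyanate to an isocyanate or isothiocyanate.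

At the saddle point the reacting atoms C1, C4, C7, O9, C5 and N3 form a ring of six atoms. That saddle point and the minima on both sides were optimised at B3LYP-D3(BJ)/def2-SVP. The levels M06-2X/6-311+G(d,p) and ωB97X-D/def2-TZVP are single points on those geometries. What does each single-point level do to the barrier, and how high does the barrier then stand at each level?

The setting, unless another is named: electronic energy, B3LYP-D3(BJ)/def2-SVP, the gas phase, with a barrier measured from the reactant at its lowest located minimum. Taking the single points in turn, with B3LYP-D3(BJ)/def2-SVP as the reference, M06-2X/6-311+G(d,p)//B3LYP-D3(BJ)/def2-SVP gives a barrier, counted from the reactant at its lowest located minimum, that is 7.5 kcal/mol higher, in electronic energy in the gas phase. For the second set of single points, with B3LYP-D3(BJ)/def2-SVP as the reference, ωB97X-D/def2-TZVP//B3LYP-D3(BJ)/def2-SVP gives a barrier, counted from the reactant at its lowest located minimum, that is 4.8 kcal/mol higher, in electronic energy in the gas phase.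

Now the barriers themselves. The saddle point of this rearrangement stands at a 13.4 kcal/mol barrier above the reactant at its lowest located minimum, in electronic energy at B3LYP-D3(BJ)/def2-SVP in the gas phase. The first set of single points places it at a 20.9 kcal/mol barrier above the reactant at its lowest located minimum, in electronic energy at M06-2X/6-311+G(d,p)//B3LYP-D3(BJ)/def2-SVP in the gas phase. The second set places it at an 18.2 kcal/mol barrier above the reactant at its lowest located minimum, in electronic energy at ωB97X-D/def2-TZVP//B3LYP-D3(BJ)/def2-SVP in the gas phase.

What remains is the energy of the whole step, from the open chain with its carbon-oxygen link to the product with N3 on C1. The optimised minima give a reaction energy that comes to -26.3 kcal/mol between the reactant and the product, each at its lowest located minimum, in electronic energy at B3LYP-D3(BJ)/def2-SVP in the gas phase. The first set of single points on those minima gives a reaction energy that comes to -22.7 kcal/mol between the reactant and the product, each at its lowest located minimum, in electronic energy at M06-2X/6-311+G(d,p)//B3LYP-D3(BJ)/def2-SVP in the gas phase. The second set gives a reaction energy that comes to -25.7 kcal/mol between the reactant and the product, each at its lowest located minimum, in electronic energy at ωB97X-D/def2-TZVP//B3LYP-D3(BJ)/def2-SVP in the gas phase.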